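`C/[CH:9]=[CH:5]/[CH2:8][SiH2:6]c1cccc(F)c1`

At the reactant end of the path, the silicon atom Si6 carries two hydrogens and a phenyl ring with one fluorine on it, and its remaining bond runs to the methylene carbon C8. C8 is joined to C5, C5 is joined by a double bond to C9, and C9 carries a hydrogen and a methyl group, drawn trans to C8 across the double bond. The three carbons C8, C5 and C9 thus form an allyl chain, with Si6 on one end of it. Read in full, the step is `C/[CH:9]=[CH:5]/[CH2:8][SiH2:6]c1cccc(F)c1>>C[C@@H:9]([CH:5]=[CH2:8])[SiH2:6]c1cccc(F)c1`. The step drawn here, read from left to right, is a 1,3-silyl shift of an allylsilane.

The drawing names what must change. Si6-C9 forms and Si6-C8 breaks, so silicon ends up on the opposite carbon of the chain, where C9 holds it beside the methyl group and a hydrogen. C8-C5 rises to a double bond, and C5-C9 drops to a single bond. The ring, the fluorine and the two hydrogens on Si6 stay as drawn on both sides.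

With the structures in place, the calculation comes in. In what follows, energies are given in electronic energy at B3LYP-D3(BJ)/def2-SVP in the gas phase, unless something else is named, and a barrier is counted from the minimum at the reactant end of the path. For the bonds, the charges are IAO charges and the bond orders are of Wiberg's kind, in the IAO basis. How far does Si6 stand from C9 and from C8 at the opening of the stretch, and at what energy? At 2% of the stretch of the path in which the bonds change the electronic energy at B3LYP-D3(BJ)/def2-SVP in the gas phase is 27.8 kcal/mol above the minimum at the reactant end of the path, with Si6-C9 at 2.77 Å (bond order 0.04), Si6-C8 at 1.95 Å (0.79).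

Si6 remains the atom to watch, between C9 and C8. Where along the stretch does the transition state lie? The transition state comes at 51% of the stretch of the path in which the bonds change. And by the measure of bond order, how far have Si6-C9 and Si6-C8 gone there? The two forming and breaking bonds have made 51% of their change in bond order at the transition state, on average: by that measure (under 40% early, over 60% late) it is central; where it lies on the way, in per cent of the stretch, is another measure.

How high does the transition state stand? The calculation gives a barrier of 51.3 kcal/mol in electronic energy above the minimum at the reactant end of the path at B3LYP-D3(BJ)/def2-SVP in the gas phase. Next to it stands a barrier of 49.2 kcal/mol in electronic energy above the minimum at the reactant end of the path at ωB97M-V/def2-TZVP//B3LYP-D3(BJ)/def2-SVP in the gas phase. The path runs in one stage.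

Turn to Si6 once more, with C9 and C8 as its two partners. How do Si6-C9 and Si6-C8 stand past the transition state? At 73% of the stretch of the path in which the bonds change the electronic energy at B3LYP-D3(BJ)/def2-SVP in the gas phase is 42.7 kcal/mol above the minimum at the reactant end of the path, with Si6-C9 at 2.11 Å (bond order 0.58), Si6-C8 at 2.55 Å (0.09). At 73% of that stretch the path is not yet at its end: the energy there lies 38.7 kcal/mol above the minimum at the product end of the path. Next comes a 4.0 kcal/mol reaction energy in electronic energy between the minima at the two ends of the path at B3LYP-D3(BJ)/def2-SVP in the gas phase.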